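A: The forecaster saw the drawn structures, the list of changing bonds, the level and the medium. It saw no number of the calculation. The reactant is `[H]/N=[C:4](/C[N:2](N)[CH:8]=O)[C:1]#N`, and the products are `[H]/N=[C:4]1/C[N:2]1N` and `N#[C:1][CH:8]=O`.

B: What do the drawings ask for?

A: C4 carries the cyano carbon C1 in the reactant, and N2 carries the formyl carbon C8. In the products C4-C1 is lost and N2-C8 is lost. C8-C1 forms, which gives the small aldehyde. N2-C4 closes, which gives a three-membered ring with the imine outside it. The reacting atoms form a ring of four atoms at the transition state.

B: How did the forecaster argue toward a barrier?

A: The forecaster reasoned that nothing in the structure offers a cheap way to swap two sigma bonds around four centres. It thought the cyano group a poor migrating group, firmly attached to the imine carbon. It reasoned that the lone pair on N2 would have to be withdrawn from its conjugation with the formyl group and turned toward C4. The forecaster judged such a four-centre arrangement cramped and electronically poorly matched. It expected a cost of the kind needed to come close to breaking a carbon-carbon single bond.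

B: And the look of the transition state?

A: The forecaster expected the small ring plus the aldehyde to lie well above the reactant in energy. The transition state should therefore look like the products, it argued, and be late. It expected both carbon-carbon distances to be stretched to about the same length.

The RGD1 data set reports no path followed from this saddle point at a DFT level; it assigned the saddle point to this reaction with a trained classifier. The saddle point and the energies are the set's: electronic energies at B3LYP-D3/TZVP in the gas phase, each side as the set optimised it, each molecule on its own. Ours, at B3LYP-D3(BJ)/def2-SVP on the set's geometries, are the bond orders (Wiberg, IAO basis) and the IAO charges.

B: Begin with the geometry. Where is the cyano carbon?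

A: The optimised saddle point has C4-C1 at 2.26 Å at the transition state. The forecast of 2.05 Å for C4-C1 is 0.21 Å shorter than the calculated value.

B: And its distance to the formyl carbon?

A: There the structure shows C8-C1 at 2.19 Å. On this second carbon-carbon distance, the forecast of 2.00 Å for C8-C1 is 0.19 Å shorter than the calculated value.

B: The two bonds at nitrogen?

A: The same structure has N2-C4 at 1.56 Å and N2-C8 at 1.53 Å.

B: How far has each bond come in bond order?

A: For the pair at C1: C4-C1 has made 79% of its change in bond order, and C8-C1 has made 28% of its change in bond order. For the pair at N2: N2-C4 has made 68% of its change in bond order, and N2-C8 has made 34% of its change in bond order. The four forming and breaking bonds have made 52% of their change in bond order on average.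

B: What does that say on the position of the saddle point?

A: On that question, the blind forecast that the transition state would be late does not hold: the transition state is central.

B: Now the energies. Where do the products lie?

A: The calculation gives a 60.7 kcal/mol reaction energy. For the way back it has a reverse barrier of 35.6 kcal/mol above the separate products.

B: And the forward climb?

A: It comes out as a barrier of 96.3 kcal/mol above the reactant. As to its height, the blind forecast of 72.0 kcal/mol for the barrier lies 24.3 kcal/mol under the calculated value.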